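`C[S:3]Cc1ccc(Cl)cc1.C[CH2:5][Cl:1]`

What sits on the reacting atoms? S3 carries two groups, a methyl group and a benzyl group whose ring bears a chlorine at the para position. C5 carries a methyl group and Cl1. The reaction as drawn is `C[S:3]Cc1ccc(Cl)cc1.C[CH2:5][Cl:1]>>C[S@@+:3](Cc1ccc(Cl)cc1)[CH2:5]C.[Cl-:1]`. The step drawn here, read from left to right, is a bimolecular alkylation of a sulfide by an alkyl halide to a sulfonium salt. S3-C5 forms and C5-Cl1 breaks, so S3 ends up with three carbon groups and a positive charge, beside a free chloride.

What might one look for from these structures alone? The forecaster reasoned that the chlorine on the ring would draw electron density from S3 and make the sulfur a slightly weaker nucleophile. It judged that a primary chloride would be only a moderate electrophile. The forecaster concluded that such a pair should face a hard climb from the complex. The forecaster pictured S3-C5 forming as C5-Cl1 stretches in a single continuous motion, and it expected neither bond to lead. The path should then run in one stage through a single transition state. The forecaster argued that charge would be created from neutral partners. It reasoned that the sulfonium and the chloride would lie above the neutral complex in electronic energy, so the transition state should be late, with S3-C5 already short and C5-Cl1 stretched.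

The calculation now takes over. For its energies, barriers are counted from the complex of the two partners; unless something else is named they are given in electronic energy, in a conductor-like polarizable continuum model of acetonitrile, at B3LYP-D3(BJ)/ma-def2-SVP (with p functions on hydrogen); the geometries were optimised in that medium too. For the bonds, by bond order is meant the Wiberg bond order in the IAO basis, by charge the IAO charge.

Where do S3, C5 and Cl1 stand on the climb? 5% into the stretch of the path in which the bonds change, the electronic energy at B3LYP-D3(BJ)/ma-def2-SVP (with p functions on hydrogen) in a conductor-like polarizable continuum model of acetonitrile stands at 7.6 kcal/mol above the complex of the two partners; S3-C5 is 2.94 Å long (bond order 0.05), C5-Cl1 is 1.98 Å long (0.85).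

Where does the transition state lie? The transition state comes at 49% of the stretch of the path in which the bonds change. The blind forecast that the transition state would be late does not hold: the two forming and breaking bonds have made 50% of their change in bond order at the transition state, on average: by that measure (under 40% early, over 60% late) it is central; where it lies on the way, in per cent of the stretch, is another measure.

How high is the barrier? The calculation finds a barrier in electronic energy above the complex of the two partners at ωB97M-V/def2-TZVP//B3LYP-D3(BJ)/ma-def2-SVP (with p functions on hydrogen) in a conductor-like polarizable continuum model of acetonitrile that comes to 27.5 kcal/mol. Beside it stands a barrier in electronic energy above the complex of the two partners at B3LYP-D3(BJ)/ma-def2-SVP (with p functions on hydrogen) in a conductor-like polarizable continuum model of acetonitrile that comes to 19.0 kcal/mol. The blind forecast of 25.0 kcal/mol for the barrier in electronic energy above the complex of the two partners at B3LYP-D3(BJ)/ma-def2-SVP (with p functions on hydrogen) in a conductor-like polarizable continuum model of acetonitrile came out 6.0 kcal/mol too high.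

What of S3-C5, C5-Cl1 and the form of the path? Turning to the sequence, the blind forecast that the two bonds would change together along the path is left without a verdict here. The forecast that the path would run in one stage holds: the path runs in one stage.

On the far side of the transition state, S3, C5 and Cl1 are again the atoms to look at. 98% into the stretch of the path in which the bonds change, the electronic energy at B3LYP-D3(BJ)/ma-def2-SVP (with p functions on hydrogen) in a conductor-like polarizable continuum model of acetonitrile stands at 5.1 kcal/mol above the complex of the two partners; S3-C5 is 1.97 Å long (bond order 0.89), C5-Cl1 is 2.93 Å long (0.04). At 98% of that stretch the path is not yet at its end: the energy there lies 11.0 kcal/mol above the minimum at the product end of the path. The calculation gives a -5.9 kcal/mol reaction energy in electronic energy between the minima at the two ends of the path at B3LYP-D3(BJ)/ma-def2-SVP (with p functions on hydrogen) in a conductor-like polarizable continuum model of acetonitrile.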